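Student: In this shift of the dimethylamino group, where on the path does the transition state lie, and how high is it?

Tutor: Let us begin with what the drawing shows. The reactant is `C[C:5](=[C:4]=[O:2])[CH2:3][N:6](C)C`. C5 carries a methyl group, the methylene carbon C3 and the ketene carbon C4, and C4 is doubly bonded to O2. C3 bears the nitrogen N6, which has two methyl groups of its own. The product is `C[C:5]([C:4](=[O:2])[N:6](C)C)=[CH2:3]`. There N6 sits on C4, next to O2, and C3 is a terminal methylene end. As drawn, N6-C4 forms and C3-N6 breaks. C5-C4 drops to a single bond, and C3-C5 rises to a double bond. The atoms C3, C5, C4 and N6 make a ring of four atoms at the transition state.

What would one expect from these structures alone? A forecaster who saw only the drawings reasoned that the ketene carbon should attract the lone pair of the nitrogen, which the short tether would keep close by. It reasoned that the new bond to C4 should therefore develop while the old bond to C3 would still be largely intact. The forecaster pictured a single transition state but a path in two stages, formation and then cleavage. The forecaster thought the amide product should be more stable than the ketene, so that the transition state would not come late. It reasoned that the small ring and the poor overlap at the breaking bond should still cost energy. The forecaster concluded that the transition state would be central.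

Now we walk along the path. Two conventions are needed: bond orders are Wiberg bond orders in the IAO basis and charges are IAO charges, and energies are given in electronic energy at B3LYP-D3(BJ)/def2-SVP in the gas phase, unless something else is named, and a barrier is counted from the minimum at the reactant end of the path.

Look at the two bonds to nitrogen on the reactant side of the stretch. 25% into the stretch of the path in which the bonds change, the electronic energy at B3LYP-D3(BJ)/def2-SVP in the gas phase stands at 8.9 kcal/mol above the minimum at the reactant end of the path; N6-C4 is 1.84 Å long (bond order 0.44), C3-N6 is 1.50 Å long (0.94).

Next comes the top. According to the calculation, the transition state comes at 47% of the stretch of the path in which the bonds change. At that top the calculation gives a barrier of 32.1 kcal/mol in electronic energy above the minimum at the reactant end of the path at B3LYP-D3(BJ)/def2-SVP in the gas phase. Single-point energies on the same geometries give a barrier of 35.5 kcal/mol in electronic energy above the minimum at the reactant end of the path at ωB97M-V/def2-TZVP//B3LYP-D3(BJ)/def2-SVP in the gas phase. On the height: the blind forecast of 30.0 kcal/mol for the barrier in electronic energy above the minimum at the reactant end of the path at B3LYP-D3(BJ)/def2-SVP in the gas phase came out 2.1 kcal/mol too low. On the position: the blind forecast that the transition state would be central holds: judged by how far the bond changes have come, the transition state is central.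

How do the two nitrogen bonds stand relative to each other? In the calculation, N6-C4 reaches half of its change at 36% of the stretch of the path in which the bonds change, and C3-N6 reaches half of its change at 48% of that stretch. On the sequence: the blind forecast that N6-C4 would change before C3-N6 along the path has the numbers leaning in its favour: they put N6-C4 ahead, though not by enough on every measure for a firm call. On the shape of the path: the forecast that the path would run in two stages does not hold: the path runs in one stage.

Finally, look at the same two bonds at the product end, where the nitrogen has settled on the carbonyl carbon. 99% into the stretch of the path in which the bonds change, the electronic energy at B3LYP-D3(BJ)/def2-SVP in the gas phase stands at -18.0 kcal/mol above the minimum at the reactant end of the path; N6-C4 is 1.40 Å long (bond order 1.09), C3-N6 is 2.84 Å long (0.02).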